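The bonds that have to be made and broken in `CC(C)(Cl)[C:3]#[CH:1].C[BH:8]C>>CC(C)(Cl)/[CH:3]=[CH:1]/[B:8](C)C` are three: C1-B8 and C3-H8 form, and B8-H8 breaks. The step drawn here, read from left to right, is a hydroboration of an alkyne by a free monomeric borane, boron and hydrogen adding to one side over four centres.

The left side of the drawing holds two molecules. The alkyne `[CH:1]#[C:3]C(C)(C)Cl` has its triple bond between C1 and C3. C1 is the terminal carbon, and it carries one hydrogen that bears no label and stays on C1 throughout. C3 carries no hydrogen. Its one substituent is a saturated carbon that bears a chlorine atom and two methyl groups, so the atom next to C3 has four carbon or chlorine neighbours and no hydrogen of its own. The chlorine is bonded to that carbon and to neither of the two alkyne carbons. The borane `C[BH:8]C` has B8 at its centre, with three substituents: two methyl groups and H8.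

On the right side stands a single molecule, the product `C[B:8](C)/[CH:1]=[CH:3]/C(C)(C)Cl`. Here B8 is bonded to C1, the terminal carbon of the alkyne, and the former H8 is bonded to C3, the carbon that carries the chlorine-bearing substituent. Each of the two carbons C1 and C3 now has one hydrogen and one other substituent: the dimethylboryl group on C1, the chlorinated carbon with its two methyl groups on C3. The drawing gives the alkene as trans, with the boron and the chlorine-bearing carbon on opposite sides of C1-C3. That bond is drawn triple on the left and double on the right.

Read as an event, the step takes one molecule of each reactant into one product, and no atom is gained or lost on the way. H8 passes from boron to C3 in the same step in which B8 gains its bond to C1. The two methyl groups on B8, the two on the neighbouring carbon and the carbon-chlorine bond are drawn alike on both sides. These are the two ends of the path, and between them stands one saddle point.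

How far a bond has come means the share that it has made of its change in Wiberg bond order between the path's two ends; energies are electronic, at B3LYP-D3(BJ)/def2-SVP, in the gas phase, counted from the complex of the two partners. This step's barrier is 4.7 kcal/mol and its reaction energy -51.3 kcal/mol. The saddle point has C1-B8 at 1.79 Å (bond order 0.53), C3-H8 at 1.92 Å (bond order 0.09) and B8-H8 at 1.24 Å (bond order 0.79). The 92 steps of its class, computed alike, have a median of 28% for how far the three forming and breaking bonds have come at the saddle point, and eight of ten lie between 21% and 34%; here it is 25% on the mean: this step lies inside that span. These steps split at their median reaction energy, -48.9 kcal/mol: the more downhill half has its saddle points at a median of 26%, the other half at 29%: 3 points apart, the more downhill half the less far along, but step by step the tie is weak (a correlation of +0.27 between reaction energy and progress; under +0.50): in this class the two halves do not part clearly; this step is of the more downhill half. Three classes computed alike, in the order of their median reaction energies, each with that median and with the median of how far the bonds have come at its saddle points: this step's class, 92 steps: -48.9 kcal/mol, 28%; a ring closure of an N-acyl nitrile imine to a 1,3,4-oxadiazole, 101 steps: -31.7 kcal/mol, 16%; a 1,3-silyl shift of an allylsilane, 181 steps: +4.2 kcal/mol, 51%. A next step of this step's class has 7 points to allow for around the class's median: eight of ten or more of its steps keep within that. At the more reliable ωB97M-V/def2-TZVP the median reaction energy for the ring closure of an N-acyl nitrile imine to a 1,3,4-oxadiazole would be about -41 kcal/mol in place of -31.7 kcal/mol.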